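The six-membered ring `O=c1o[cH:7][cH:8][cH:3][c:1]1F` carries a fluorine on C1, and C1 stands next to the ring's carbonyl carbon. C7, the other reacting atom of that ring, carries one hydrogen and is bonded to the ring oxygen. The second molecule, `C[C:9]#[C:4]Br`, has a carbon-carbon triple bond between C9 and C4, with a methyl group on C9 and a bromine on C4. Drawn in full with its labels, the step is `O=c1o[cH:7][cH:8][cH:3][c:1]1F.C[C:9]#[C:4]Br>>C[C:9]1=[C:4](Br)[C@@H:7]2OC(=O)[C@@:1]1(F)[CH:3]=[CH:8]2`. The step drawn here, read from left to right, is a Diels-Alder reaction of a 2-pyrone with an alkyne.

The product `C[C:9]1=[C:4](Br)[C@H:7]2[CH:8]=[CH:3][C@:1]1(F)C(=O)O2` is a single bicyclic molecule. Its new bonds are C1-C9, which joins the fluorine-bearing carbon to the methyl-bearing one, and C7-C4, which joins the carbon bearing the ring oxygen to the bromine-bearing one; no bond is gone. C1 and C7 are now the two bridgeheads, linked by three bridges: C9 and C4, C3 and C8, and the pair of carbonyl carbon and ring oxygen. The triple bond C9-C4 is a double bond on the product side. C1-C3 drops to a single bond, C8-C7 drops to a single bond, and C3-C8 rises to a double bond.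

The geometries come from B3LYP-D3(BJ)/def2-SVP and stay the same at both levels; reaction energies are differences between the separate, relaxed molecules of the two sides; electronic energies in the gas phase are used throughout. From B3LYP/def2-SVP to B3LYP-D3(BJ)/def2-SVP this step's reaction energy goes from -33.3 kcal/mol to -42.9 kcal/mol: the reaction energy shifts by -9.6 kcal/mol. Within the class, over 389 counted steps, the shift has a median of -9.0 kcal/mol, eight of ten from -10.6 kcal/mol to -7.8 kcal/mol; among those counted, this step lies inside that span. As to a further step of the class, the reaction energy at B3LYP-D3(BJ)/def2-SVP is estimated as the one at B3LYP/def2-SVP less 9.0 kcal/mol; the margin is 1.6 kcal/mol, as far as that span reaches from the median; that margin is on the change of level alone. Worked on this step, -33.3 kcal/mol less 9.0 kcal/mol makes -42.3 kcal/mol; the value computed at B3LYP-D3(BJ)/def2-SVP is -42.9 kcal/mol, 0.6 kcal/mol away, inside the margin.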